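`C[C:2]#[N+:1][S-:5].C/[N:9]=[CH:7]/CC(F)(F)F>>C[C:2]1=[N:1][S:5][C@@H:7](CC(F)(F)F)[N:9]1C`

`[CH:2]#[N+:1][S-:5].C/[N:9]=[CH:7]/CC(F)(F)F>>C[N:9]1[CH:2]=[N:1][S:5][C@H:7]1CC(F)(F)F`

One class holds both reactions shown: taken from left to right as drawn, either one is a 1,3-dipolar cycloaddition of a nitrile sulfide to an imine.

The single change between the two reactions is the group on C2: a methyl group in the methyl member, a hydrogen atom in the hydrogen member. The left-hand side of each member holds two molecules. One is a nitrile sulfide, in which C2 is triple-bonded to N1 and N1 is bonded to S5; N1 carries a formal positive charge and S5 a formal negative charge. The other, the same in both members, is an imine with a double bond N9-C7, a methyl group on N9, and a trifluoroethyl group and a hydrogen atom on C7. The right-hand side of each member is one molecule with a five-membered ring. The ring atoms in sequence are C2, N1, S5, C7 and N9. Two bonds are new on the right-hand side: C2-N9 forms and S5-C7 forms. C2-N1 is a double bond there, in place of the triple bond, and N9-C7 drops to a single bond. The formal charges are gone. The changed group sits directly on C2 on both sides: on the left-hand side on the carbon of the nitrile sulfide, on the right-hand side on the ring carbon bonded to N1 and N9.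

The structures of reactants and products were optimised once, at B3LYP-D3(BJ)/def2-SVP, and their harmonic frequencies come from that level too; the reaction energies compared come from the single level B3LYP-D3(BJ)/def2-SVP, for the gas phase; two reaction energies within 1.0 kcal/mol of each other are too close to call; otherwise the more negative one is named as the lower; a reaction energy is, for both members, the difference between the separate, relaxed molecules of the two sides, left-hand side subtracted from right-hand side; the conditions behind a free energy are an ideal gas at 1 atm for each molecule, and 298.15 K; both reactions join two molecules into one; the entropy lost with the free motion of two molecules enters only the free energy, with a plus sign.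

The methyl member's reaction energy in electronic energy amounts to -41.2 kcal/mol, the hydrogen member's to -44.8 kcal/mol, so that the hydrogen member lies 3.6 kcal/mol lower.

In free energy the reaction energy of the methyl member is -24.4 kcal/mol and that of the hydrogen member -28.2 kcal/mol; the two differ by 3.8 kcal/mol, with the hydrogen member the lower.

On paper, the hydrogen member's reaction forwards and the methyl member's backwards add up to an exchange, whose energy is the hydrogen member's reaction energy less the methyl member's.

Between electronic energy and free energy the shifts in reaction energy are +16.8 kcal/mol for the methyl member, +16.6 kcal/mol for the hydrogen member; the difference reads -3.6 kcal/mol in electronic energy and -3.8 kcal/mol in free energy and so changes by 0.2 kcal/mol.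

For this class the count runs over 71 pairs, which draw on 58 reactions: one reaction energy shifts by 17.4 kcal/mol and a pair's difference by 0.6 kcal/mol (median sizes); in eight pairs out of ten the difference changes by 1.9 kcal/mol at most; a lower member is named in electronic energy in 54 pairs; in free energy that member stays lower in 49, gives way in none, and the call is too close in 5; the pairs counted for the class include this pair.

For a pair of the class that was not counted, the difference in electronic energy serves as the estimate in free energy, to within 1.9 kcal/mol eight times out of ten; in 49 of the 54 ranked pairs the lower member stays the same; for a single reaction energy the median shift is 17.4 kcal/mol: at least twice a difference's 0.6 kcal/mol; agreement between the two settings is counted; the accuracy of the harmonic treatment is a separate matter.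

Carried over unchanged, this pair's difference would be off by 0.2 kcal/mol, within the 1.9 kcal/mol allowed; the hydrogen member stays the lower member, in electronic energy and in free energy.

How often such an estimate holds was counted on some computed cases of the class; for further cases it may hold less often.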